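Two bonds have to be made in `C/[N:3]=[N+:7](\C)[N-:2]C(=O)C(F)(F)F.c1cncc([C:6]#[CH:8])c1>>C[N:3]1[N:7](C)[N:2](C(=O)C(F)(F)F)[C:6](c2cccnc2)=[CH:8]1`: N3-C8 forms and N2-C6 forms. No bond breaks outright; what gives way is bond order, as N3-N7 drops to a single bond and C8-C6 drops to a double bond.

A review of this case starts with the partners as drawn. The species `C/[N:3]=[N+:7](\C)[N-:2]C(=O)C(F)(F)F` is a chain of three nitrogens, N3, N7 and N2. N3 carries a methyl group and is double-bonded to N7. N7, the middle atom, carries the second methyl group and the formal positive charge. N2 carries the formal negative charge and the trifluoroacetyl group, bonded through its carbonyl carbon. The other partner, `[CH:8]#[C:6]c1cccnc1`, is a pyridine ring with an ethynyl group meta to the ring nitrogen. Its inner alkyne carbon, C6, is bonded to the pyridine ring, and its terminal carbon, C8, carries the alkyne hydrogen.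

The end atoms of the chain take up the new bonds, and N7 gains no new partner. The product `C[N:3]1[CH:8]=[C:6](c2cccnc2)[N:2](C(=O)C(F)(F)F)[N:7]1C` settles which end meets which carbon: the methyl-bearing N3 is bonded to C8, the carbon with the hydrogen, and the acyl-bearing N2 is bonded to C6, the carbon with the pyridine ring. The product contains a five-membered ring of N3, N7, N2, C6 and C8, with a double bond between C6 and C8. Each nitrogen of that ring has three single bonds and no formal charge. The methyl groups remain on N3 and N7, the trifluoroacetyl group remains on N2, and the pyridine ring remains on C6.

At the transition state, the reacting atoms form a ring of five atoms. The drawings leave one thing open: how high the saddle point between them lies.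

Each number in a solvent rests on single points at the gas-phase geometries, in electronic energy at B3LYP-D3(BJ)/def2-SVP, and is set against the gas phase; the barrier is counted from the complex of the two partners; up to 0.5 kcal/mol counts as about the same. The calculation gives this step a barrier of 14.3 kcal/mol in the gas phase. Acetonitrile raises the barrier by 1.3 kcal/mol in the conductor-like model and raises it by 1.2 kcal/mol in SMD. Toluene raises the barrier by 0.7 kcal/mol in the conductor-like model and raises it by 0.4 kcal/mol in SMD: the second counts as about the same as in the gas phase. In the conductor-like model the barrier comes out 0.6 kcal/mol higher in acetonitrile than in toluene. By charge is meant the IAO charge. The labelled atoms are N3, N7 and N2 of the nitrogen chain and C6 and C8 of the alkyne, and at them N3-C8 forms, N2-C6 forms, N3-N7 drops to a single bond and C8-C6 drops to a double bond. The labelled atoms bear 0.27 e less charge, whatever its sign, at the transition state than at the reactant end of the path. In every 100 steps computed alike whose labelled atoms bear over 0.10 e less charge, signs aside, at the transition state, acetonitrile in the conductor-like model lowers the barrier in 30, raises it in 35 and leaves it about the same in 35: this step belongs to the 35 with the higher barrier; in SMD acetonitrile raises this step's barrier.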